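A: The forecaster could see the structures, the bonds that change, the level and the medium, and no number of the calculation. The step as drawn is `Clc1ccc([C:2]([CH2:3][C:9](=[O:4])[O-:1])=[O:5])cc1>>[O:4]=[C:9]=[O:1].Clc1ccc([C:2](=[CH2:3])[O-:5])cc1`.

B: What kind of step is that?

A: As drawn, from left to right, this step is a loss of carbon dioxide from a beta-keto carboxylate.

B: What can be read off the drawing?

A: C9 is the carboxylate carbon, joined to O1, O4 and the methylene carbon C3. C3 is joined to C2, the ketone carbon, which bears O5 and a para-chlorophenyl ring. The one bond drawn as breaking is C9-C3. On the right, O1-C9 and C3-C2 rise to double bonds and C2-O5 drops to a single bond. The formal negative charge stands on O1 on the left and on O5 on the right.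

B: What did the forecaster make of that?

A: The forecaster reasoned that the electron pair of C9-C3 would stay with C3 and pass on to the ketone. It expected O5 to take up the charge. The para-chlorophenyl ring should stabilise the developing enolate further, to the forecaster.

B: And the cost?

A: The forecaster judged that the carboxylate would give up little stabilisation on its way to carbon dioxide. It expected a barrier that would give a slow but feasible process.

B: What of the saddle point?

A: The forecaster pictured a transition state with C9-C3 stretched beyond its normal length and the enolate still incomplete. It expected that point to sit around the middle of the path.

B: Then on to the calculation. What do its energies mean?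

A: For the energies, unless something else is named, an energy here is an electronic energy with zero-point energy at PBE0-D3(BJ)/def2-TZVP on geometries from B3LYP-D3(BJ)/ma-def2-SVP (with p functions on hydrogen) in a conductor-like polarizable continuum model of water and a barrier is counted from the reactant at its lowest located minimum; the geometries were optimised in that medium too.

B: How high is the climb?

A: The calculation arrives at a 19.8 kcal/mol barrier at PBE0-D3(BJ)/def2-TZVP//B3LYP-D3(BJ)/ma-def2-SVP (with p functions on hydrogen) in a conductor-like polarizable continuum model of water, in electronic energy with zero-point energy, above the reactant at its lowest located minimum. The blind forecast of 24.0 kcal/mol for the barrier in electronic energy with zero-point energy above the reactant at its lowest located minimum at PBE0-D3(BJ)/def2-TZVP//B3LYP-D3(BJ)/ma-def2-SVP (with p functions on hydrogen) in a conductor-like polarizable continuum model of water turned out 4.2 kcal/mol too high.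

B: And the two ends of the step?

A: Next comes a 20.7 kcal/mol reaction energy at PBE0-D3(BJ)/def2-TZVP//B3LYP-D3(BJ)/ma-def2-SVP (with p functions on hydrogen) in a conductor-like polarizable continuum model of water, in electronic energy with zero-point energy, between the separate, relaxed molecules of the two sides.

B: How far apart are C9 and C3 at the top?

A: The optimised structures show a C9-C3 distance of 1.56 Å at the reactant end of the path and a C9-C3 distance of 2.52 Å at the transition state. The forecast of 2.10 Å for C9-C3 turned out 0.42 Å too short.

B: What kind of path connects the two ends?

A: The path runs in one stage.

B: How does the charge sit on the two carbons?

A: Charges are IAO charges and bond orders are Wiberg bond orders in the IAO basis, at B3LYP-D3(BJ)/ma-def2-SVP (with p functions on hydrogen). The carboxylate carbon carries 0.52 e on C9 at the reactant end of the path and 0.66 e on C9 at the transition state. The methylene carbon carries -0.37 e on C3 at the reactant end of the path and -0.53 e on C3 at the transition state.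

B: And the bonds?

A: The calculation has a C9-C3 bond order of 0.15, beside a C3-C2 bond order of 1.48 and a C2-O5 bond order of 1.40. Around the carbon dioxide unit stand an O1-C9 bond order of 1.84 and an O4-C9 bond order of 1.85. C9-C3 has made 85% of its change in bond order.

B: Where on the path does that put the saddle point?

A: The blind forecast that the transition state would be central does not hold: this is a late transition state.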